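`CC/[N:8]=[C:2](\C)[CH-:7][N+:4]#[C:6]C1CC1`

We have one bond to make, C6-N8, and none to break, in `CC/[N:8]=[C:2](\C)[CH-:7][N+:4]#[C:6]C1CC1>>CC[n:8]1[c:2](C)[cH:7][n:4][c:6]1C1CC1`. The step drawn here, read from left to right, is a ring closure of a C-imidoyl nitrile ylide to an imidazole. Let us walk along the chain on the left. N8 carries the ethyl group and is drawn double to C2; C2 carries the methyl group and is joined to C7; C7 holds the formal negative charge and is joined to N4; N4 holds the formal positive charge and is drawn triple to C6, which carries the cyclopropyl ring. That makes five atoms in a row, with N8 at one end and C6 at the other, so joining the two ends closes a five-membered ring. On the right, C7-C2, C6-N4 and C2-N8 stand inside that ring.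

We take the saddle point and the minima on both sides as optimised at B3LYP-D3(BJ)/def2-SVP in the gas phase, and every other level we bring in is a single point on those structures. What does the closure cost at the level of the geometry? What does the dispersion term do to that number? And what happens when we change the basis set, or the functional and the basis set?

Unless something else is named, an energy here is an electronic energy at B3LYP-D3(BJ)/def2-SVP in the gas phase and a barrier is counted from the reactant at its lowest located minimum.

We begin with the dispersion term: at B3LYP-D3(BJ)/def2-SVP, in electronic energy, the D3(BJ) dispersion term moves the barrier, counted from the reactant at its lowest located minimum, by 0.9 kcal/mol: the two values count as about the same. Next, the basis set alone changes: going from B3LYP-D3(BJ)/def2-SVP to B3LYP-D3(BJ)/def2-TZVP//B3LYP-D3(BJ)/def2-SVP, in electronic energy in the gas phase, moves the barrier, counted from the reactant at its lowest located minimum, by 0.1 kcal/mol: the two values count as about the same. Now we take another functional on that same basis set: going from B3LYP-D3(BJ)/def2-SVP to ωB97M-V/def2-TZVP//B3LYP-D3(BJ)/def2-SVP, in electronic energy in the gas phase, moves the barrier, counted from the reactant at its lowest located minimum, by 0.8 kcal/mol: the two values count as about the same. Then a third functional, on the original basis set: going from B3LYP-D3(BJ)/def2-SVP to ωB97X-D/def2-SVP//B3LYP-D3(BJ)/def2-SVP, in electronic energy in the gas phase, moves the barrier, counted from the reactant at its lowest located minimum, by 0.1 kcal/mol: the two values count as about the same.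

With the shifts in hand, we write the heights on the board: level after level on the same structures (the saddle point and the minima on both sides, from B3LYP-D3(BJ)/def2-SVP), the barrier in electronic energy above the reactant at its lowest located minimum in the gas phase reads 2.0 kcal/mol at B3LYP-D3(BJ)/def2-SVP, 2.9 kcal/mol at B3LYP/def2-SVP, 1.9 kcal/mol at B3LYP-D3(BJ)/def2-TZVP, 1.2 kcal/mol at ωB97M-V/def2-TZVP and 1.9 kcal/mol at ωB97X-D/def2-SVP.

What about the energy between the two ends of the step? The closure comes with a -59.7 kcal/mol reaction energy at B3LYP-D3(BJ)/def2-SVP in the gas phase, in electronic energy, between the reactant and the product, each at its lowest located minimum. Beside it we write a -58.0 kcal/mol reaction energy at B3LYP/def2-SVP//B3LYP-D3(BJ)/def2-SVP in the gas phase, in electronic energy, between the reactant and the product, each at its lowest located minimum and a -56.5 kcal/mol reaction energy at B3LYP-D3(BJ)/def2-TZVP//B3LYP-D3(BJ)/def2-SVP in the gas phase, in electronic energy, between the reactant and the product, each at its lowest located minimum. Beneath those go a -66.0 kcal/mol reaction energy at ωB97M-V/def2-TZVP//B3LYP-D3(BJ)/def2-SVP in the gas phase, in electronic energy, between the reactant and the product, each at its lowest located minimum and a -68.5 kcal/mol reaction energy at ωB97X-D/def2-SVP//B3LYP-D3(BJ)/def2-SVP in the gas phase, in electronic energy, between the reactant and the product, each at its lowest located minimum.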